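The bonds to be made in `C[N-:5][N+:6]#[C:7]C(F)(F)F.COC[C:4](c1ncco1)=[O:8]>>COC[C@:4]1(c2ncco2)[N:5](C)[N:6]=[C:7](C(F)(F)F)[O:8]1` are C7-O8 and N5-C4. The step drawn here, read from left to right, is a 1,3-dipolar cycloaddition of a nitrile imine to a carbonyl group. On the left stands the nitrile imine, a neutral molecule drawn with two formal charges, negative on N5 and positive on N6. N5 carries a methyl group. N6 is bonded to N5 and joined by a triple bond to C7, and C7 carries a trifluoromethyl group. Beside it stands a ketone. Its carbonyl carbon C4 is double-bonded to O8 and carries a methoxymethyl group and an oxazole ring, attached through the ring carbon that lies between the ring oxygen and the ring nitrogen. On the right stands a single molecule with no formal charges. No bond is broken outright as drawn, and every atom of both reactants stands in the product. The new bond N5-C4 joins the charged nitrogen end of the nitrile imine to the carbonyl carbon. The new bond C7-O8 joins the carbon end of the nitrile imine to the carbonyl oxygen. O8-C4 drops to a single bond. C7-N6, a triple bond on the left, is a double bond on the right. The new ring is five-membered and runs through C4, N5, N6, C7 and O8. In the product, C4 is bonded to N5, to O8, to the methoxymethyl group and to the oxazole ring, and it is a stereocentre drawn in one configuration.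
Each reaction energy is taken between the separate, relaxed molecules of the two sides; electronic energies in the gas phase are used throughout; the two levels differ in how the energy is computed, not in the structures: the geometries are those of B3LYP-D3(BJ)/def2-SVP. The reaction energy of this step is -50.7 kcal/mol at B3LYP-D3(BJ)/def2-SVP, -41.8 kcal/mol at B3LYP-D3(BJ)/def2-TZVP, a shift of +8.9 kcal/mol. In this class, with 80 steps counted, the same change of level shifts the reaction energy by +6.3 kcal/mol in the median, by +5.3 kcal/mol to +7.9 kcal/mol in eight of ten; this step is not among those counted; it lies over that span. With a further step of this class in hand, the class's rule gives that step's reaction energy at B3LYP-D3(BJ)/def2-TZVP as the one at B3LYP-D3(BJ)/def2-SVP plus 6.3 kcal/mol, usually to within 1.6 kcal/mol, that span's farthest reach from its median; that margin is on the change of level alone. On this step: -50.7 kcal/mol plus 6.3 kcal/mol gives -44.4 kcal/mol, where B3LYP-D3(BJ)/def2-TZVP gives -41.8 kcal/mol; the two values lie 2.6 kcal/mol apart, outside the margin; if the 6.3 kcal/mol is left out, the gap comes to 8.9 kcal/mol.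

How often such an estimate holds was counted on some computed cases of the class; for further cases it may hold less often.

This step's reaction energy is better taken from ωB97M-V/def2-TZVP, which on the same geometries gives -55.8 kcal/mol.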